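Which bonds change in this step, and how high is its barrier? In `C=[CH:5][C:2](=O)/[N:4]=[C:1](/C)O>>C=[CH:5][C@:1](C)(O)[N:4]=[C:2]=O`, the reactant side shows C2 as a carbonyl carbon that carries a vinyl group, and C1 as a carbon that carries a methyl group and a hydroxyl group. Its class: steps of two public data sets, computed anew, in which bonds between the same elements form, break and change their order in the same pattern.

The reactant is an open chain with N4 between the two carbons: a single bond joins N4 to C2, and a double bond joins N4 to C1. C5 is the inner carbon of the vinyl group. It bears one hydrogen, and its double bond to the terminal methylene stands on both sides of the arrow.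

Four bonds change, all of them among C1, N4, C2 and C5. C2-C5 breaks and C1-C5 forms, so the vinyl group passes from the carbonyl carbon to the carbon on the other side of N4. C2-N4 rises to a double bond. C1-N4 drops to a single bond. At the saddle point these reacting atoms form a ring of four atoms. The oxygen on C2 stays on C2, the methyl group and the hydroxyl group stay on C1, and the hydroxyl hydrogen stays on its oxygen.

New in the product is an isocyanate group, in which C2 stands between N4 and its oxygen with a double bond to each. C1 now bears four different groups, namely vinyl, methyl, hydroxyl and N4, and is drawn as a stereocentre of one configuration.

Barriers from the minimum at the reactant end of the path, in electronic energy, in the gas phase, on geometries optimised at B3LYP-D3(BJ)/def2-SVP. -1.4 kcal/mol: by so much this step's barrier moves from B3LYP/def2-SVP, 67.8 kcal/mol, to B3LYP-D3(BJ)/def2-SVP, 66.4 kcal/mol. Of its class 135 steps are computed alike: for them that move has a median of -0.6 kcal/mol, and eight of ten lie between -1.4 kcal/mol and +0.3 kcal/mol: this step lies at the lower edge of that span. For a next step of this class computed alike: add the class's median to the barrier at B3LYP/def2-SVP and allow for 0.9 kcal/mol: in eight of ten or more of these steps the sum lay that near the barrier at B3LYP-D3(BJ)/def2-SVP. This step's own sum, 67.2 kcal/mol, misses its barrier at B3LYP-D3(BJ)/def2-SVP by 0.8 kcal/mol: within the allowance; with nothing added the two barriers lie 1.4 kcal/mol apart; this step is one of the 135 steps counted.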